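Notes on this one, forecast first. The forecaster had the structures, the bonds that change, the level, the medium and what was asked, and it had no number of the calculation. The step, as I copied it: `[CH:4]#[CH:5].CCO[BH:2]OCC>>CCO[B:2](OCC)[CH:4]=[CH2:5]`. As drawn, from left to right, this step is a hydroboration of an alkyne by a free monomeric borane, boron and hydrogen adding to one side over four centres. Partner A is `[CH:4]#[CH:5]`, which bears C4 and C5, and partner B is `CCO[BH:2]OCC`, which bears B2 and H2.

Reading the drawing: B2 carries two ethoxy groups through oxygen, plus H2. C4 and C5 are joined by a triple bond on the left and by a double bond on the right. Two bonds form, C4-B2 and C5-H2, and one breaks, B2-H2.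

The forecaster reasoned that the lone pairs on the two ethoxy oxygens would feed the empty boron orbital. That donation should weaken the Lewis acidity of boron and strengthen the bond from B2 to H2. Contact between boron and the alkyne pi bond should then be less favourable. The forecaster argued that H2 would have to be pried away from a boron already satisfied by its oxygen neighbours. The forecaster concluded that the barrier would stand above the near-barrierless additions of simple boranes. For the saddle point, the forecaster expected C4-B2 to be clearly stretched against the product. It pictured C5-H2 as still long there. The forecaster reasoned that the alkyne carbons would stay lightly reorganised and that the step would release energy. The forecaster concluded that the transition state would be central.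

Now the calculation, bond by bond. The path closes with C4-B2 at 1.57 Å at the product end of the path, and the saddle point has C4-B2 at 1.80 Å at the transition state. The forecast of 2.00 Å for C4-B2 came out 0.20 Å too long. For the new bond to hydrogen, the product structure has C5-H2 at 1.09 Å at the product end of the path, and the saddle point has C5-H2 at 1.73 Å at the transition state. The forecast of 1.50 Å for C5-H2 came out 0.23 Å too short. The bond being given up stands at B2-H2 at 1.21 Å at the reactant end of the path and then at B2-H2 at 1.27 Å at the transition state.

How far have the bonds come? By bond order is meant the Wiberg bond order in the IAO basis, by charge the IAO charge, at B3LYP-D3(BJ)/def2-SVP. The optimised structure carries a bond order of 0.53 for C4-B2 at the transition state and a bond order of 0.18 for C5-H2. Beside them stand a bond order of 0.69 for B2-H2 and a bond order of 2.33 for C4-C5. In terms of progress, C4-B2 has covered 53% of the way to its product bond order, and C5-H2 has covered 19% of the way to its product bond order. B2-H2 has covered 27% of the way to its product bond order. The three forming and breaking bonds have made 33% of their change in bond order on average. On the overall position of the saddle point, the blind forecast that the transition state would be central does not hold: the saddle point is early. Along the path the bonds change in one stage. Alongside that stands a synchronicity of 0.70 at the transition state.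

Charge and orbitals next. Partner A has given up 0.20 e of charge at the transition state, and partner B has taken up 0.20 e of charge at the transition state. C5 is the carbon to look at here: the calculation has -0.20 e on C5 at the reactant end of the path, then -0.04 e on C5 at the transition state. The frontier orbitals of the separate partners give a gap of 9.0 eV from the HOMO of partner A to the LUMO of partner B at B3LYP-D3(BJ)/def2-SVP and a gap of 8.8 eV from the HOMO of partner B to the LUMO of partner A at B3LYP-D3(BJ)/def2-SVP.

Energies last, and first the convention for them: what follows is electronic energy at ωB97M-V/def2-TZVP on geometries from B3LYP-D3(BJ)/def2-SVP in the gas phase wherever nothing else is named, with each barrier counted from the separated molecules. Across the arrow the calculation has a -49.0 kcal/mol reaction energy in electronic energy between the separate, relaxed molecules of the two sides at ωB97M-V/def2-TZVP//B3LYP-D3(BJ)/def2-SVP in the gas phase. What does it cost to bend the partners into the saddle-point shape, and what comes back from their contact? The 7.4 kcal/mol of electronic energy to distort partner A, the 34.4 kcal/mol of electronic energy to distort partner B and the electronic interaction energy of -8.6 kcal/mol between them add up to the barrier of 33.2 kcal/mol in electronic energy above the separated molecules at B3LYP-D3(BJ)/def2-SVP in the gas phase. One continuum check belongs here: going from the gas phase to the SMD (solvation model based on density) continuum model of acetonitrile at B3LYP-D3(BJ)/def2-SVP, in electronic energy, lowers the barrier, counted from the separated molecules, by 1.3 kcal/mol. How high is the climb across the methods I have? The barrier in electronic energy above the separated molecules in the gas phase, always with the saddle point and the minima on both sides as optimised at B3LYP-D3(BJ)/def2-SVP, comes to 33.2 kcal/mol at B3LYP-D3(BJ)/def2-SVP, 38.6 kcal/mol at B3LYP-D3(BJ)/def2-TZVP, 35.9 kcal/mol at M06-2X/6-311+G(d,p), 35.9 kcal/mol at ωB97X-D/6-311+G(d,p) and 36.1 kcal/mol at ωB97M-V/def2-TZVP. The blind forecast of 21.0 kcal/mol for the barrier in electronic energy above the separated molecules at ωB97M-V/def2-TZVP//B3LYP-D3(BJ)/def2-SVP in the gas phase came out 15.1 kcal/mol too low.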